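The bonds to be made and broken, by their atom labels, come straight off the drawing: `c1ccc([CH:1]=[N+:8]=[N-:7])cc1.C[C:3](C)=[S:6]>>C[C:3]1(C)[N:7]=[N:8][C@H:1](c2ccccc2)[S:6]1`. As drawn, from left to right, this step is a 1,3-dipolar cycloaddition of a diazo compound to a thiocarbonyl group.

On the left stands phenyldiazomethane, whose chain of three atoms runs C1, N8, N7. C1 carries one hydrogen and the phenyl ring, N8 has the formal plus charge and the end atom N7 the formal minus charge. Its partner is thioacetone: C3 carries two methyl groups and is double-bonded to S6. On the right stands a single neutral molecule, a ring of five atoms: C1, N8, N7, C3, S6. Two new bonds appear in it. C1-S6 forms between the carbon of the diazo end and the sulfur, and N7-C3 forms between the end nitrogen and the thiocarbonyl carbon. S6-C3 drops to a single bond, and C1-N8 drops to a single bond. N7 and N8 stand in the ring joined by a double bond. C3 now bears its two methyl groups, N7 and S6. C1 bears its hydrogen, the phenyl ring, N8 and S6, and the drawing gives this carbon a defined configuration. Both formal charges are gone from the product.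

Both levels are run on one set of geometries, from B3LYP-D3(BJ)/def2-SVP; all energies are electronic energies in the gas phase; each reaction energy is taken between the separate, relaxed molecules of the two sides. The reaction energy of this step is -26.0 kcal/mol at B3LYP-D3(BJ)/def2-SVP, -23.2 kcal/mol at B3LYP-D3(BJ)/def2-TZVP: a shift of +2.8 kcal/mol. Within the class, over 71 counted steps, the shift has its median at +3.5 kcal/mol; +2.7 kcal/mol to +4.6 kcal/mol holds eight of ten; this step, one of those counted, lies inside that span. On a further step of the class, the estimate of the reaction energy at B3LYP-D3(BJ)/def2-TZVP is the value at B3LYP-D3(BJ)/def2-SVP plus 3.5 kcal/mol, give or take 1.1 kcal/mol (how far the span above reaches from its median); that margin is on the change of level alone. On this step: -26.0 kcal/mol plus 3.5 kcal/mol gives -22.5 kcal/mol; at B3LYP-D3(BJ)/def2-TZVP the calculation gives -23.2 kcal/mol; the difference, 0.7 kcal/mol, is inside the margin. This step's reaction energy is better taken from ωB97M-V/def2-TZVP, which on the same geometries gives -32.7 kcal/mol.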